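The ring of four atoms at the saddle point of `O=C[C:6](=O)[CH2:4][CH3:3]>>[CH2:3]=[CH2:4].O=C[CH:6]=O` is made up of C3, C4, C6 and H3. In the reactant `[CH3:3][CH2:4][C:6](=O)C=O`, H3 sits on the terminal carbon C3, and C4 links C3 to the carbonyl carbon C6. In this step the C3-H3 bond breaks, the C4-C6 bond breaks, C6-H3 forms, and C4-C3 rises to a double bond. H3 passes from C3 to C6; C3 and C4 leave as `C=C`, and C6 remains in `O=CC=O`.

The saddle point and the minima on both sides were optimised at B3LYP-D3(BJ)/def2-SVP, and each other level named here is a single point on those geometries. How high is the saddle point at each level? How large is the reaction energy at each level? By how much does each single-point barrier differ from the barrier of the optimisation?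

Throughout, barriers are counted from the minimum at the reactant end of the path; unless something else is named they are given in electronic energy, in the gas phase, at B3LYP-D3(BJ)/def2-SVP. The optimisation itself gives a 77.2 kcal/mol barrier in electronic energy above the minimum at the reactant end of the path at B3LYP-D3(BJ)/def2-SVP in the gas phase. The first single point on these structures brings a 77.7 kcal/mol barrier in electronic energy above the minimum at the reactant end of the path at B3LYP/def2-SVP//B3LYP-D3(BJ)/def2-SVP in the gas phase. The second comes out at a 77.7 kcal/mol barrier in electronic energy above the minimum at the reactant end of the path at M06-2X/def2-TZVP//B3LYP-D3(BJ)/def2-SVP in the gas phase. The third yields a 78.9 kcal/mol barrier in electronic energy above the minimum at the reactant end of the path at ωB97M-V/def2-TZVP//B3LYP-D3(BJ)/def2-SVP in the gas phase.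

Now the reaction energies. The optimised structures give a 33.4 kcal/mol reaction energy in electronic energy between the minima at the two ends of the path at B3LYP-D3(BJ)/def2-SVP in the gas phase. The first single point brings a 32.7 kcal/mol reaction energy in electronic energy between the minima at the two ends of the path at B3LYP/def2-SVP//B3LYP-D3(BJ)/def2-SVP in the gas phase. The second comes out at a 32.4 kcal/mol reaction energy in electronic energy between the minima at the two ends of the path at M06-2X/def2-TZVP//B3LYP-D3(BJ)/def2-SVP in the gas phase. The third yields a 32.7 kcal/mol reaction energy in electronic energy between the minima at the two ends of the path at ωB97M-V/def2-TZVP//B3LYP-D3(BJ)/def2-SVP in the gas phase.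

Each single-point barrier can now be set beside that of the optimisation. For the first, going from B3LYP-D3(BJ)/def2-SVP to B3LYP/def2-SVP//B3LYP-D3(BJ)/def2-SVP, in electronic energy in the gas phase, moves the barrier, counted from the minimum at the reactant end of the path, by 0.5 kcal/mol, which counts as about the same. For the second, going from B3LYP-D3(BJ)/def2-SVP to M06-2X/def2-TZVP//B3LYP-D3(BJ)/def2-SVP, in electronic energy in the gas phase, moves the barrier, counted from the minimum at the reactant end of the path, by 0.5 kcal/mol, which counts as about the same. For the third, going from B3LYP-D3(BJ)/def2-SVP to ωB97M-V/def2-TZVP//B3LYP-D3(BJ)/def2-SVP, in electronic energy in the gas phase, raises the barrier, counted from the minimum at the reactant end of the path, by 1.8 kcal/mol.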